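All the forecaster could see was the drawing of the reaction, the bonds that change, and the level and medium of the calculation; it could see no number, neither a length nor an energy. The reaction as drawn is `C[C:7](C)=[N+:8]=[N-:2].C[C:9]#[C:5]c1ccccn1>>C[C:7]1(C)[N:8]=[N:2][C:9](C)=[C:5]1c1ccccn1`. As drawn, from left to right, this step is a 1,3-dipolar cycloaddition of a diazo compound to an alkyne. Partner A is `C[C:7](C)=[N+:8]=[N-:2]`, which bears N2, C7 and N8, and partner B is `C[C:9]#[C:5]c1ccccn1`, which bears C5 and C9.

Look at the drawing the way you would look at a scheme before setting up a reaction. C7 carries two methyl groups and is joined to N8, and N8 is joined to the terminal nitrogen N2. In partner B the triple bond runs between C9, which carries a methyl group, and C5, which carries the pyridine ring at the carbon next to the ring nitrogen. C7-C5 and N2-C9 form, and those two new bonds close a ring of five atoms: C7, N8, N2, C9 and C5. In the product C7 is a ring carbon with both methyl groups still on it, C7-N8 is drawn as a single bond, N8 and N2 are joined by a double bond, and C5-C9 is drawn as a double bond. The pyridine ring stays whole on C5.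

The forecaster reasoned that the linear alkyne would have to bend and that this would carry a penalty. It argued that the two methyl groups on C7 and a good electronic match would offset that penalty. From those two points a single figure for the barrier was expected. The forecaster thought that C7 would be the softer end of the dipole with the higher coefficient. It concluded that C7-C5 should be the shorter of the two forming bonds at the saddle point and N2-C9 the longer. The forecaster reasoned that two pi bonds would become two sigma bonds and that the step should give off a great deal of energy. It inferred that the transition state should be early.

Now to the calculation, starting with how much energy the climb takes. What follows is electronic energy at ωB97M-V/def2-TZVP on geometries from B3LYP-D3(BJ)/def2-SVP in the gas phase, with each barrier counted from the separated molecules, wherever nothing else is named. In the calculation, level after level on the same structures (the saddle point and the minima on both sides, from B3LYP-D3(BJ)/def2-SVP), the barrier in electronic energy above the separated molecules in the gas phase reads 7.4 kcal/mol at B3LYP-D3(BJ)/def2-SVP, 6.5 kcal/mol at B3LYP-D3(BJ)/6-31G(d), 7.2 kcal/mol at PBE0-D3(BJ)/def2-SVP, 10.7 kcal/mol at ωB97X-D/def2-SVP and 11.4 kcal/mol at ωB97M-V/def2-TZVP. The blind forecast of 12.0 kcal/mol for the barrier in electronic energy above the separated molecules at ωB97M-V/def2-TZVP//B3LYP-D3(BJ)/def2-SVP in the gas phase lies 0.6 kcal/mol over the calculated value and counts as a hit. Over the whole step, the calculation has a reaction energy of -61.9 kcal/mol in electronic energy between the separate, relaxed molecules of the two sides at ωB97M-V/def2-TZVP//B3LYP-D3(BJ)/def2-SVP in the gas phase.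

What about a surrounding medium? At B3LYP-D3(BJ)/def2-SVP, in electronic energy, the SMD (solvation model based on density) continuum model of toluene in place of the gas phase raises the barrier, counted from the separated molecules, by 2.1 kcal/mol. Likewise, at B3LYP-D3(BJ)/def2-SVP, in electronic energy, the SMD (solvation model based on density) continuum model of acetonitrile in place of the gas phase raises the barrier, counted from the separated molecules, by 4.1 kcal/mol.

Moving from the energy to the geometry, the question is how long the two new bonds are at the top of the climb. For the new carbon-carbon bond the calculation has C7-C5 measuring 1.51 Å at the product end of the path and C7-C5 measuring 2.35 Å at the transition state. The forecast of 2.22 Å for C7-C5 is 0.13 Å shorter than the calculated value and counts as a hit. For the new bond between nitrogen and carbon the optimised structures give N2-C9 measuring 1.43 Å at the product end of the path and N2-C9 measuring 2.30 Å at the transition state. The forecast of 2.42 Å for N2-C9 is 0.12 Å longer than the calculated value and counts as a hit.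

Now the electrons and the shapes of the two partners at that same point. By bond order is meant the Wiberg bond order in the IAO basis, by charge the IAO charge, at B3LYP-D3(BJ)/def2-SVP. Charge moves between the partners: partner A has given up 0.13 e of charge at the transition state, and partner B has taken up 0.13 e of charge at the transition state. On C7, the carbon end of partner A, the calculation has a charge of -0.04 e on C7 at the reactant end of the path and a charge of 0.05 e on C7 at the transition state. On C5, the alkyne carbon with the pyridine ring, there stand a charge of -0.08 e on C5 at the reactant end of the path and a charge of -0.13 e on C5 at the transition state. Getting each partner into its shape at the saddle point has a price, and the electronic distortion energy of partner A at B3LYP-D3(BJ)/def2-SVP in the gas phase, 14.0 kcal/mol, and that of partner B, 13.4 kcal/mol, are about the same. Against that price stands an electronic interaction energy of -19.9 kcal/mol between the two distorted partners at the transition state at B3LYP-D3(BJ)/def2-SVP in the gas phase.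

Among the bonds already present in the partners, the calculation has C7-N8 with a bond order of 1.31 at the transition state, C5-C9 with a bond order of 2.44 and N8-N2 with a bond order of 2.27. For the two new bonds, the bond order of C7-C5 at the transition state, 0.25, and that of N2-C9, 0.24, are about the same. How far along the path does that place the saddle point? C7-C5 has made 26% of its change in bond order at the transition state, and N2-C9 has made 22% of its change in bond order. The two forming bonds have made 24% of their change in bond order on average, and the structure has a synchronicity of 0.92 at the transition state. The blind forecast that the transition state would be early holds: the saddle point is early.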